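Notes to self, reading the drawing line by line. The reaction: `CC[C:7]#[N+:1][CH2-:5].C[C:6]#[C:4]c1ccccn1>>CC[C:7]1=[N:1][CH2:5][C:6](C)=[C:4]1c1ccccn1`. In `[CH2-:5][N+:1]#[C:7]CC`, C7 carries an ethyl group and is drawn with a triple bond to N1, which bears the positive formal charge. N1 is joined by a single bond to C5, a methylene end that bears the negative formal charge. So the three atoms C7, N1 and C5 run in a chain, with an ethyl group at one end and hydrogens at the other. In `C[C:6]#[C:4]c1ccccn1`, C4 and C6 are the two carbons of the triple bond. C6 carries a methyl group. C4 carries a pyridine ring, attached through the ring carbon next to the ring nitrogen, so the two ends of this triple bond are different.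

As drawn, from left to right, this step is a 1,3-dipolar cycloaddition of a nitrile ylide to an alkyne.

Two bonds form in the drawing: C7-C4 and C5-C6. That pairs the ethyl-bearing carbon with the pyridine-bearing carbon, and the methylene end with the methyl-bearing carbon. The product ring holds five atoms: C7, N1, C5, C6 and C4. The ethyl group stays on C7, the methyl group on C6 and the pyridine ring on C4. In that ring C7-N1 and C4-C6 are each drawn as a double bond, and the drawn product carries no formal charges.

Two conventions for the notes from here on. Unless something else is named, barriers are counted from the complex of the two partners and given in electronic energy, in the gas phase, at B3LYP-D3(BJ)/def2-SVP. Also, by bond order is meant the Wiberg bond order in the IAO basis, by charge the IAO charge.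

The bonds to watch along the path are C7-C4 and C5-C6. 2% of the way along the stretch of the path in which the bonds change, the electronic energy at B3LYP-D3(BJ)/def2-SVP in the gas phase lies 9.5 kcal/mol above the complex of the two partners; C7-C4 measures 2.70 Å (bond order 0.05), C5-C6 measures 2.93 Å (0.06).

Where does the transition state lie? The transition state comes at 28% of the stretch of the path in which the bonds change. How far have the two forming bonds come there? Early or late is judged here by the bond orders: on average the two forming bonds have come 17% of their way at the transition state (early under 40%, late over 60%), which makes it early; the place on the way, in per cent of the stretch, is a second measure. The atoms to look at in that structure are again C7 with C4 and C5 with C6: 28% of the way along the stretch of the path in which the bonds change, the electronic energy at B3LYP-D3(BJ)/def2-SVP in the gas phase lies 12.1 kcal/mol above the complex of the two partners; C7-C4 measures 2.46 Å (bond order 0.17), C5-C6 measures 2.54 Å (0.19).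

The point at 28% of that stretch is not the path's end: its energy stands 97.2 kcal/mol above the minimum at the product end of the path. The calculation gives a reaction energy of -85.1 kcal/mol in electronic energy between the minima at the two ends of the path at B3LYP-D3(BJ)/def2-SVP in the gas phase.

How high is the climb to the transition state? It comes out as a 12.1 kcal/mol barrier in electronic energy above the complex of the two partners at B3LYP-D3(BJ)/def2-SVP in the gas phase. Beside it stands a 12.2 kcal/mol barrier in electronic energy above the complex of the two partners at ωB97M-V/def2-TZVP//B3LYP-D3(BJ)/def2-SVP in the gas phase. The path runs in one stage.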